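Right, structures before anything else. In `O=[C:7]=[CH:6]F`, C6 carries a fluorine atom and a hydrogen, and C7 sits between C6 and a doubly bonded oxygen. In `CC[CH:4]=[O:5]`, C4 carries an ethyl group and a hydrogen, and O5 is the carbonyl oxygen on it. Those are the four reacting atoms, and I fix them now.

Next, the product. `CC[C@H:4]1[O:5][C:7](=O)[C@H:6]1F` is drawn with a four-membered ring that holds one oxygen and a carbonyl carbon. Now I connect the labels. C6-C4 forms. C7-O5 forms. So two bonds form in this step. C6-C7 drops to a single bond. C4-O5 drops to a single bond. The oxygen on C7 stays doubly bonded.

That settles the connectivity, and it says nothing on energy. I write down what is open. How high is the saddle point of this step? How far does that number differ from one level to another? The geometries come from one level: the saddle point and the minima on both sides were optimised at B3LYP-D3(BJ)/def2-SVP, and every other level is a single point on those geometries. One convention before any number: barriers are counted from the separated molecules; unless something else is named they are given in electronic energy, in the gas phase, at B3LYP-D3(BJ)/def2-SVP.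

I take the shifts before the barriers. I begin with a change of basis set alone. In electronic energy in the gas phase, the change from B3LYP-D3(BJ)/def2-SVP to B3LYP-D3(BJ)/def2-TZVP//B3LYP-D3(BJ)/def2-SVP raises the barrier, counted from the separated molecules, by 3.4 kcal/mol. Then I change the name of the functional as well. In electronic energy in the gas phase, the change from B3LYP-D3(BJ)/def2-SVP to ωB97X-D/def2-TZVP//B3LYP-D3(BJ)/def2-SVP raises the barrier, counted from the separated molecules, by 6.5 kcal/mol.

Now the barriers themselves, in that order of levels, starting from the geometry's own. With the saddle point and the minima on both sides kept as optimised at B3LYP-D3(BJ)/def2-SVP, the barrier in electronic energy above the separated molecules in the gas phase comes to 14.1 kcal/mol at B3LYP-D3(BJ)/def2-SVP, 17.5 kcal/mol at B3LYP-D3(BJ)/def2-TZVP and 20.6 kcal/mol at ωB97X-D/def2-TZVP.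

One question remains: what is the energy of the step from the drawn reactants to the drawn product? I start again with the geometry's own level. The step comes with a reaction energy of -44.2 kcal/mol in electronic energy between the separate, relaxed molecules of the two sides at B3LYP-D3(BJ)/def2-SVP in the gas phase. Next stands a reaction energy of -38.3 kcal/mol in electronic energy between the separate, relaxed molecules of the two sides at B3LYP-D3(BJ)/def2-TZVP//B3LYP-D3(BJ)/def2-SVP in the gas phase. The third entry is a reaction energy of -44.0 kcal/mol in electronic energy between the separate, relaxed molecules of the two sides at ωB97X-D/def2-TZVP//B3LYP-D3(BJ)/def2-SVP in the gas phase.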